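Swap one group on an inner carbon of a diene and leave its aldehyde partner untouched: how high does the barrier to the new ring stand in each case, and which other computed quantity changes from member to member along with it?

The case is best read from one reaction as drawn, the trifluoromethyl member: `FC(F)(F)[C:4]([CH:3]=[CH2:1])=[CH2:9].Brc1ccc(C[CH:5]=[O:8])cc1>>FC(F)(F)[C:4]1=[CH:3][CH2:1][O:8][C@@H:5](Cc2ccc(Br)cc2)[CH2:9]1`. The diene `[CH2:1]=[CH:3][C:4](=[CH2:9])C(F)(F)F` meets the aldehyde `[O:8]=[CH:5]Cc1ccc(Br)cc1` and gives `FC(F)(F)[C:4]1=[CH:3][CH2:1][O:8][C@@H:5](Cc2ccc(Br)cc2)[CH2:9]1`. The carbon chain of the diene runs C1, C3, C4, C9, with a methylene end at C1 and another at C9. The aldehyde brings its carbonyl carbon C5 and its carbonyl oxygen O8. Reading the labels across the arrow, C9 bonds to C5 and C1 bonds to O8. Two bonds, C9-C5 and C1-O8, form in this reaction, and no atom is lost: the product holds every atom of both reactants.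

The drawn product contains a ring of six atoms, C4, C3, C1, O8, C5 and C9. The diene supplies four of these atoms and the aldehyde supplies two. Within that ring, C4-C3 rises to a double bond, while C9-C4 and C3-C1 each drop to a single bond. From the aldehyde, C5-O8 drops to a single bond. All of this is common to the four members, and the labels are shared, so C4 names the same carbon throughout. At the computed transition state of every member, the reacting atoms form a ring of six atoms. The aldehyde partner is also common to all four. Its bromine sits on the benzene ring, joined to C5 through a methylene link, and it stands apart from every bond that changes.

The members differ at one place, the group on C4. The dienes are `[CH2:1]=[CH:3][C:4](=[CH2:9])C(F)(F)F` with the trifluoromethyl group, `[CH2:1]=[CH:3][C:4](=[CH2:9])C` with the methyl group, `[CH2:1]=[CH:3][C:4](=[CH2:9])Br` with the bromo group and `[CH2:1]=[CH:3][C:4](=[CH2:9])C=O` with the formyl group. C4 is bonded directly to C9, the diene end that joins the carbonyl carbon. Between C4 and C1, the end that joins the oxygen, stands C3. In each drawn product the group still stands on C4, and C4 is now doubly bonded to C3.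

The members can be grouped by the atom that ties the group to C4. Three use carbon: the trifluoromethyl, methyl and formyl members. One uses bromine: the bromo member. Among the three, the attached carbon bears three fluorines, three hydrogens, or a hydrogen and a double bond to oxygen. The formyl member is the one diene drawn with a third double bond, the carbon-oxygen double bond of its group lying next to the diene.

Several questions are open at this point. How high is the barrier for each member? Do the three carbon-bound groups stand side by side? And what else changes from one member to the next?

One convention applies from here on: unless something else is named, an energy here is an electronic energy at ωB97M-V/def2-TZVP on geometries from B3LYP-D3(BJ)/def2-SVP in the gas phase and a barrier is counted from the separated molecules. Set against one another, the four ring closures stand, in rising order of the barrier in electronic energy above the separated molecules at ωB97M-V/def2-TZVP//B3LYP-D3(BJ)/def2-SVP in the gas phase: the formyl member, 21.6 kcal/mol; the bromo member, 23.4 kcal/mol, and the trifluoromethyl member, 23.7 kcal/mol, and the methyl member, 24.4 kcal/mol, about the same. The calculation finds a range of 2.8 kcal/mol between the lowest and the highest value of the barrier in electronic energy above the separated molecules at ωB97M-V/def2-TZVP//B3LYP-D3(BJ)/def2-SVP in the gas phase in the series.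

The next quantity to set beside these barriers is the energy of the whole reaction, from the separate molecules to the finished ring. Does it shift from member to member along with the barrier? The drawn example comes with a reaction energy for the trifluoromethyl member of -31.1 kcal/mol in electronic energy between the separate, relaxed molecules of the two sides at ωB97M-V/def2-TZVP//B3LYP-D3(BJ)/def2-SVP in the gas phase. Next stands a reaction energy for the methyl member of -29.4 kcal/mol in electronic energy between the separate, relaxed molecules of the two sides at ωB97M-V/def2-TZVP//B3LYP-D3(BJ)/def2-SVP in the gas phase. Beside that comes a reaction energy for the bromo member of -30.2 kcal/mol in electronic energy between the separate, relaxed molecules of the two sides at ωB97M-V/def2-TZVP//B3LYP-D3(BJ)/def2-SVP in the gas phase. The remaining diene brings a reaction energy for the formyl member of -33.4 kcal/mol in electronic energy between the separate, relaxed molecules of the two sides at ωB97M-V/def2-TZVP//B3LYP-D3(BJ)/def2-SVP in the gas phase.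

A further quantity lies at the transition state itself, in the two forming bonds. Reading how far a bond has travelled needs a measure, and here by bond order is meant the Wiberg bond order in the IAO basis, at B3LYP-D3(BJ)/def2-SVP. Where on the path does the saddle point lie? In the calculation, the transition state is central in all four members. How evenly do the two bonds change from member to member? Member by member the answer stands, in rising order of the synchronicity at the transition state: the formyl member, 0.82, and the methyl member, 0.82, about the same; the bromo member, 0.89, and the trifluoromethyl member, 0.93, about the same.

Behind that single figure lies the progress of each bond, taken one member at a time. C9-C5 has covered 44% of the way to its product bond order at the transition state of the trifluoromethyl member, and C1-O8 has covered 38% of the way to its product bond order. In turn, C9-C5 has covered 48% of the way to its product bond order at the transition state of the methyl member, and C1-O8 has covered 33% of the way to its product bond order. Then C9-C5 has covered 45% of the way to its product bond order at the transition state of the bromo member, and C1-O8 has covered 36% of the way to its product bond order. For the diene with the third double bond, C9-C5 has covered 48% of the way to its product bond order at the transition state of the formyl member, and C1-O8 has covered 33% of the way to its product bond order. Set side by side, at the transition state of the formyl member, C1-O8 is less advanced than C9-C5.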